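`C/[N:5]=[CH:2]/[C:1](Oc1ccccc1)=[C:8](/C)[CH3:4]>>C[NH:5]/[CH:2]=[C:1](/Oc1ccccc1)[C:8](C)=[CH2:4]`

`C/[N:5]=[CH:2]/[C:1](C1CCC1)=[C:8](/C)[CH3:4]>>C[NH:5]/[CH:2]=[C:1](/C1CCC1)[C:8](C)=[CH2:4]`

Each of the two reactions drawn here, read from left to right, is a [1,5] sigmatropic shift of hydrogen from a methyl group, cis to the imine carbon and facing the lone pair of nitrogen, to the nitrogen of a 1-azadiene, giving a dienamine.

The single change between the two structures is one group: the phenoxy member carries a phenyl ring bound through oxygen, and the cyclobutyl member carries a cyclobutane ring bound through one of its four carbons. That group stands on C1 in both reactants, and the rest of the two molecules is identical. In each reactant, N5 bears a methyl group and is doubly bonded to C2; C2 is singly bonded to C1; C1 is doubly bonded to C8, which bears two methyl groups. The carbon of one of these is C4, the atom that holds H4. In both reactions H4-C4 breaks and H4-N5 forms. In the same step, C4-C8 rises to a double bond, C8-C1 drops to a single bond, C1-C2 rises to a double bond and C2-N5 drops to a single bond. The changed group thus sits on the middle atom of the chain C4, C8, C1, C2, N5, two bonds from each atom that exchanges H4. Each product has an N-H bond at N5, which keeps its methyl group, and a methylene end at C4, with the group on C1 unchanged.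

One set of geometries, from B3LYP-D3(BJ)/def2-SVP, serves both levels; which barrier is the lower is said only for gaps over 1.0 kcal/mol; every barrier below is an electronic energy in the gas phase; the two barriers have one kind of zero: the reactant at its lowest located minimum.

At B3LYP-D3(BJ)/def2-SVP, the phenoxy member has a barrier of 27.2 kcal/mol and the cyclobutyl member one of 23.8 kcal/mol; the cyclobutyl member's is the lower by 3.4 kcal/mol.

The barriers at ωB97M-V/def2-TZVP are 31.2 kcal/mol for the phenoxy member and 27.7 kcal/mol for the cyclobutyl member: the two lie 3.5 kcal/mol apart, and the cyclobutyl member has the lower barrier.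

The change from B3LYP-D3(BJ)/def2-SVP to ωB97M-V/def2-TZVP moves the phenoxy member's barrier by +4.0 kcal/mol and the cyclobutyl member's by +3.9 kcal/mol; the cyclobutyl member's barrier less the phenoxy member's makes a gap of -3.4 kcal/mol before the change and of -3.5 kcal/mol after, a move of 0.1 kcal/mol.

Among 59 counted pairs that 47 reactions of the class form, a single barrier moves by a median of 3.9 kcal/mol, the gap of a pair by a median of 0.3 kcal/mol, signs left aside; eight of ten gaps keep within 0.8 kcal/mol; counted over the 44 pairs whose gap is called at B3LYP-D3(BJ)/def2-SVP: the same order at ωB97M-V/def2-TZVP in 39, the other order in none, too close to call in 5; this pair is one of those counted.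

Should a further pair of this class come up, the gap at ωB97M-V/def2-TZVP is estimated as the gap at B3LYP-D3(BJ)/def2-SVP, plus or minus 0.8 kcal/mol in eight cases of ten; a single barrier is another matter: its median move, 3.9 kcal/mol, is at least twice the gap's, 0.3 kcal/mol; the 0.8 kcal/mol comes from the spread of the gaps' moves and holds nothing of the error of either level.

For this pair the gap's move is 0.1 kcal/mol: within the 0.8 kcal/mol of eight in ten; the pair's order holds: the cyclobutyl member has the lower barrier at B3LYP-D3(BJ)/def2-SVP and at ωB97M-V/def2-TZVP.

How often such an estimate holds was counted on some computed cases of the class; for further cases it may hold less often.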